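How high is the barrier of this step, and what margin do I keep when I estimate a further step like it? Good question; start with the drawing, `N/[N:3]=[CH:2]\[C:8](N)(O)[OH:1]>>N[N:3]1[CH:2]([OH:1])[C:8]1(N)O`. In this step a carbon-nitrogen bond forms, a carbon-oxygen bond forms, a carbon-oxygen bond breaks and a carbon-nitrogen double bond becomes a single bond; the steps of its class, steps that start from one molecule, taken from a public data set and computed anew, all share this pattern of bonds between the same elements. Membership goes by the changing bonds and by which of them share an atom, not by what else the molecule bears; the largest member has 9 non-hydrogen atoms.

Now read the reactant, `N/[N:3]=[CH:2]\[C:8](N)(O)[OH:1]`, group by group. An amino group sits on N3, and N3 is joined by a double bond to C2. C2 carries one hydrogen and is joined by a single bond to C8. C8 carries four single bonds: to C2, to an amino group, to a hydroxyl group and to O1, the oxygen of a second hydroxyl group. O1 changes its carbon: C8-O1 breaks and C2-O1 forms. In the same step C8-N3 forms, and C2-N3 drops to a single bond. The reacting atoms are C2, N3, C8 and O1, and at the saddle point they form a ring of four atoms. The product, `N[N:3]1[CH:2]([OH:1])[C:8]1(N)O`, is new in its three-membered ring of C2, N3 and C8. In that ring N3 bears the amino group, C2 bears a hydrogen and the hydroxyl group of O1, and C8 bears an amino group and one hydroxyl group.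

In this class one molecule passes through the saddle point; its barriers here are measured from the minimum at the reactant end of the path, at B3LYP-D3(BJ)/def2-SVP, gas phase, on that level's own geometries and harmonic frequencies. No vibration is ever at rest; what all of them keep at absolute zero is the zero-point energy, and its change enters the barrier. In electronic energy the barrier is 71.0 kcal/mol, with zero-point energy 67.6 kcal/mol: this step's correction comes to -3.4 kcal/mol. 64 steps of the class are counted: their median correction is -2.2 kcal/mol, and four of five run from -3.2 kcal/mol to -1.3 kcal/mol; this step's correction lies under that range. For a further step of the class: its electronic barrier less 2.2 kcal/mol, margin 1.0 kcal/mol: enough in at least four of five counted steps. For this step the median correction gives 68.8 kcal/mol, the computed barrier 67.6 kcal/mol: a gap of 1.2 kcal/mol, outside the margin.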